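`c1ccc(O[C:9](=[CH2:1])[N-:6][N+:5]#[C:2]c2ccccc2)cc1`

Which bonds have to be made and broken among C1, C2, N5, N6 and C9 in this reaction: `c1ccc(O[C:9](=[CH2:1])[N-:6][N+:5]#[C:2]c2ccccc2)cc1>>c1ccc(O[C:9]2=[N:6][N:5]=[C:2](c3ccccc3)[CH2:1]2)cc1`?

The step drawn here, read from left to right, is a 1,5-electrocyclisation of an N-vinyl nitrile imine. One bond has to be made: C2-C1, a new carbon-carbon bond. No bond is broken outright as drawn, and no atom leaves or arrives. Three other bonds change their order. N6-C9, a single bond in the reactant, rises to a double bond. C2-N5, a triple bond in the reactant, drops to a double bond. C9-C1, the double bond of the vinyl group, drops to a single bond.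

Now let us look at what carries those bonds. The reactant is an open chain of five heavy atoms, running C1, C9, N6, N5, C2. The nitrile imine part is the run N6, N5, C2, and the vinyl group on N6 is made up of C9 and C1. At one end of the chain, C1 is a methylene carbon with two hydrogens. C9 bears a phenoxy group, attached through its oxygen. At the other end, C2 bears a phenyl ring. N6 carries the formal negative charge and N5 the formal positive charge, and neither nitrogen bears a hydrogen or a substituent outside the chain.

The product is a neutral molecule, and what is new in it is a five-membered ring of three carbons and two nitrogens. C1 is now a ring methylene between C2 and C9, while C2 still bears its phenyl ring and C9 its phenoxy group.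

Gas phase, electronic energies, barriers from the reactant at its lowest located minimum; the geometries come from B3LYP-D3(BJ)/def2-SVP.

The barrier of this step: 18.5 kcal/mol at B3LYP-D3(BJ)/def2-SVP; 17.5 kcal/mol at B3LYP-D3(BJ)/def2-TZVP; the move, -1.0 kcal/mol.

Eight of ten of the 52 steps of its class computed alike show a move between -1.4 kcal/mol and -0.9 kcal/mol, with a median of -1.1 kcal/mol: this step lies inside that span.

In eight of ten or more of these steps the class's median, added to the barrier at B3LYP-D3(BJ)/def2-SVP, gave the barrier at B3LYP-D3(BJ)/def2-TZVP to within 0.3 kcal/mol: on a next step of the class computed alike allow for that much.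

For this step too the sum came within the allowance: 17.4 kcal/mol, 0.1 kcal/mol from its barrier at B3LYP-D3(BJ)/def2-TZVP; without the median added the miss is 1.0 kcal/mol; this step is itself among the 52 steps counted.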